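`CC[C:8](C(=O)OC)=[N+:9]=[N-:5].Cl[C:2]#[CH:6]>>CC[C@@:8]1(C(=O)OC)[N:9]=[N:5][CH:6]=[C:2]1Cl`

`CC[C:8](C(=O)OC)=[N+:9]=[N-:5].C[C:2]#[CH:6]>>CC[C@@:8]1(C(=O)OC)[N:9]=[N:5][CH:6]=[C:2]1C`

One class holds both reactions shown: taken from left to right as drawn, either one is a 1,3-dipolar cycloaddition of a diazo compound to an alkyne.

The two reactions differ at one position: the group on C2 is a chlorine atom in the chloro member and a methyl group in the methyl member. On the left-hand side of each stand two separate molecules. One is the diazo compound, the same in both members: C8 carries an ethyl group and a methyl ester group and is doubly bonded to N9, which is doubly bonded to N5, with a formal positive charge on N9 and a formal negative charge on N5. The other is a terminal alkyne, with a triple bond C2-C6 and a hydrogen on C6. On the right-hand side stands one molecule, a five-membered ring of C8, N9, N5, C6 and C2, free of formal charges. Two bonds form, C8-C2 and N5-C6, in both members. C8-N9 drops to a single bond, and C2-C6 drops to a double bond. The changed group stands directly on C2 on each side, on an atom whose bonds change: on the left it is bonded to the alkyne carbon C2, on the right to the ring carbon C2, which is bonded to C8 and doubly bonded to C6.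

The structures of reactants and products were optimised once, at B3LYP-D3(BJ)/def2-SVP, and their harmonic frequencies come from that level too; one definition serves both members: right-hand side less left-hand side, taken between the separate, relaxed molecules of the two sides; two reaction energies within 1.0 kcal/mol of each other are too close to call; otherwise the more negative one is named as the lower; neither the level nor the medium changes: each number is a reaction energy at B3LYP-D3(BJ)/def2-SVP in the gas phase; zero-point correction means adding, for each molecule, the energy that its harmonic vibrations keep at absolute zero. The reaction energies in electronic energy are -51.0 kcal/mol (the chloro member) and -45.4 kcal/mol (the methyl member); the difference comes to 5.6 kcal/mol, and the lower value belongs to the chloro member. In the zero-point-corrected energy, -46.9 kcal/mol is computed as the reaction energy of the chloro member, -40.9 kcal/mol as that of the methyl member, so that the chloro member lies 6.0 kcal/mol lower. Run the methyl member's reaction forwards and the chloro member's backwards, on paper: the energy of that exchange is the methyl member's reaction energy less the chloro member's. On going from electronic energy to the zero-point-corrected energy the reaction energy of the chloro member shifts by +4.1 kcal/mol, the one of the methyl member by +4.5 kcal/mol; the difference was +5.6 kcal/mol and becomes +6.0 kcal/mol: a change of 0.4 kcal/mol. In this class, where 329 pairs of 315 reactions are counted, by size, reaction energies shift by 4.7 kcal/mol in the median and differences change by 0.2 kcal/mol; eight in ten differences change by no more than 0.5 kcal/mol; a lower member can be named in electronic energy in 261 pairs: in the zero-point-corrected energy the same member is lower in 257, the other in none, and the call is too close in 4; this pair is part of that count. Given a further pair from this class, take the difference as it stands in electronic energy and use that value in the zero-point-corrected energy: eight pairs out of ten stay within 0.5 kcal/mol; of the 261 ranked pairs the ranking survives in 257; single reaction energies are shifted at least twice as much, 4.7 kcal/mol against 0.2 kcal/mol in the median; the accuracy of the harmonic treatment is not what these counts test. This pair: a change of 0.4 kcal/mol in the difference, within the 0.5 kcal/mol that covers eight pairs in ten; the ranking is the same both times: the chloro member lies lower in electronic energy and in the zero-point-corrected energy.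

How often such an estimate holds was counted on some computed cases of the class; for further cases it may hold less often.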